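The structures of `CC[CH:4]=[C:8]=O.CCC(C)=[C:5]=[O:2]>>CC/C(C)=[C:5]1\[C@@H:4](CC)[C:8](=O)[O:2]1` show an ethyl group and a hydrogen on C4 of one ketene, with C8 next to it bearing a terminal oxygen; in the other ketene, C5 is bonded to O2, and the carbon next to C5 bears a methyl and an ethyl group. C4-C5 is a new bond, and C8-O2 is a second new bond. These two bonds close a four-membered ring of C4, C5, O2 and C8. C4-C8 drops to a single bond, and C5-O2 drops to a single bond. As drawn, from left to right, this step is a [2+2] cycloaddition of two ketenes to a 4-alkylidene beta-lactone (the diketene type).

How high is the barrier of this step? Which number belongs to each kind of energy, and from which starting point is the climb counted? Barriers are counted from the separated molecules; unless something else is named they are given in electronic energy, in the gas phase, at ωB97M-V/def2-TZVP//B3LYP-D3(BJ)/def2-SVP. The calculation gives the step a barrier of 19.6 kcal/mol in electronic energy above the separated molecules at ωB97M-V/def2-TZVP//B3LYP-D3(BJ)/def2-SVP in the gas phase. Vibrations enter next, and the step has a barrier of 20.9 kcal/mol in electronic energy with zero-point energy above the separated molecules at ωB97M-V/def2-TZVP//B3LYP-D3(BJ)/def2-SVP in the gas phase. Thermal terms bring a barrier of 20.1 kcal/mol in enthalpy above the separated molecules at ωB97M-V/def2-TZVP//B3LYP-D3(BJ)/def2-SVP in the gas phase.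

The free energy of activation is the free energy of the transition state minus that of the starting point, at a stated temperature and standard state. For this step the computed value is a barrier of 33.9 kcal/mol in free energy (harmonic, 1 atm) above the separated molecules at ωB97M-V/def2-TZVP//B3LYP-D3(BJ)/def2-SVP in the gas phase. A separate treatment of the low modes brings a barrier of 34.5 kcal/mol in free energy (low modes after Grimme, 1 atm) above the separated molecules at ωB97M-V/def2-TZVP//B3LYP-D3(BJ)/def2-SVP in the gas phase. The last variable is the standard state. The step now stands at a barrier of 32.0 kcal/mol in free energy (harmonic, 1 M) above the separated molecules at ωB97M-V/def2-TZVP//B3LYP-D3(BJ)/def2-SVP in the gas phase, and the separate treatment of the low modes brings a barrier of 32.6 kcal/mol in free energy (low modes after Grimme, 1 M) above the separated molecules at ωB97M-V/def2-TZVP//B3LYP-D3(BJ)/def2-SVP in the gas phase.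

The two molecules can also meet before they react, and that meeting is a second starting point for the count. From this minimum, the calculation finds a barrier of 22.7 kcal/mol in electronic energy above the complex of the two partners at ωB97M-V/def2-TZVP//B3LYP-D3(BJ)/def2-SVP in the gas phase. The gap between the two starting points can also be read at the level of the geometries. Counted from the complex of the two partners the barrier in electronic energy at B3LYP-D3(BJ)/def2-SVP in the gas phase is 5.2 kcal/mol higher than counted from the separated molecules. Keep basis-set superposition in mind: with a double-zeta basis, partners that sit close use each other's basis functions, so the complex and the saddle point both come out a few kcal/mol too low relative to the separated molecules.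

The path ends at `CC/C(C)=C1/OC(=O)[C@@H]1CC`, with a -29.0 kcal/mol reaction energy in electronic energy between the minima at the two ends of the path at B3LYP-D3(BJ)/def2-SVP in the gas phase. For the same two ends, the computed result is a -31.4 kcal/mol reaction energy in electronic energy between the minima at the two ends of the path at ωB97M-V/def2-TZVP//B3LYP-D3(BJ)/def2-SVP in the gas phase.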